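`C[C:8]#[N+:2][O-:9].CC[C:4](C)=[S:3]`

The ring of atoms in which the bonds change has five members, C8, N2, O9, C4 and S3, and it is put together from two molecules: `C[C:8]#[N+:2][O-:9].CC[C:4](C)=[S:3]>>CC[C@@:4]1(C)[O:9][N:2]=[C:8](C)[S:3]1`. One molecule is a nitrile oxide: C8 carries a methyl group and a triple bond to N2, N2 holds the formal positive charge and a single bond to O9, and O9 holds the formal negative charge. The other is a thioketone: C4 is double-bonded to S3 and carries a methyl group and an ethyl group. Two bonds form in this step. C8-S3 forms at one end of the nitrile oxide and O9-C4 forms at the other, while C8-N2 drops to a double bond and S3-C4 drops to a single bond. The ring stands closed in the product with both formal charges gone, and C4 now bears O9 and S3 beside its methyl and ethyl groups and is drawn as a stereocentre.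

We have computed 34 reactions of this reaction's class ourselves and counted them into a card (the numbers of one class's reactions, counted together); as drawn, each of them is a 1,3-dipolar cycloaddition of a nitrile oxide to a thiocarbonyl group; without exception they pair a nitrile oxide with thioformaldehyde, a thioaldehyde whose thioformyl group stands on a saturated carbon or an aromatic ring, or a thioketone; in all they have 5 to 10 non-hydrogen atoms. Electronic energies throughout, at ωB97M-V/def2-TZVP//B3LYP-D3(BJ)/def2-SVP in the gas phase; barriers are measured from the separated molecules. Half of the card's barriers lie under 2.5 kcal/mol, half over it; the middle eight tenths reach from 0.9 kcal/mol to 5.2 kcal/mol. Tried on its own members, each left out in turn, the median of the others misses the calculated barrier by 1.2 kcal/mol on the mean; 79% of these estimates lie within two kcal/mol. Left out in its turn, this reaction is given 2.5 kcal/mol. This reaction's calculated barrier is 3.2 kcal/mol. Among the card's barriers this one lies inside the span that holds eight of ten. The estimate stands 0.7 kcal/mol too low, which is smaller than the 1.2 kcal/mol that the card errs by on the mean. At the saddle point, C8-S3: between 2.45 Å and 2.55 Å in eight of ten of the card's reactions, 2.49 Å by the card's estimate, 2.49 Å in the calculation; O9-C4: between 2.28 Å and 2.46 Å in eight of ten of the card's reactions, 2.36 Å by the card's estimate, 2.29 Å in the calculation.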